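Which groups sit on or next to the reacting atoms in `CC(C)C[N:2]=[C:3]=O.C[CH3:6]>>CC(C)C[NH:2][C:3](=O)[CH2:6]C`? N2 carries an isobutyl group through a methylene carbon and is doubly bonded to C3. C3 bears no hydrogen and has a doubly bonded oxygen as its other neighbour. C6 carries a methyl group and three hydrogens, and H6 is one of these.

A class here gathers steps in which the same bonds change; in this step a carbon-carbon bond forms, a hydrogen-nitrogen bond forms, a carbon-hydrogen bond breaks and a carbon-nitrogen double bond becomes a single bond; its fellow members are steps that start from two molecules, from a public data set, recomputed here. Of a structure only the changing bonds, and which of them have an atom in common, decide on membership; 10 non-hydrogen atoms is the largest member's size.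

What are the two molecules? The first is an isocyanate, whose isobutyl group stands apart from the reacting atoms by its methylene carbon. The second is ethane, whose two carbons are alike as drawn; C6 is the one labelled.

Which bonds change, and between which atoms? C6-H6 breaks, and N2-H6 forms. C6-C3 forms as a new carbon-carbon bond, and N2-C3 drops to a single bond.

What shape do the reacting atoms take at the saddle point? There N2, C3, C6 and H6 form a ring of four atoms.

What is new in the product? It is a secondary amide. C3 now bears an ethyl group through C6, and N2 now bears the former H6.

Counted from the separated molecules: electronic energies, gas phase, geometries from B3LYP-D3(BJ)/def2-SVP throughout.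

Between B3LYP/def2-SVP and B3LYP-D3(BJ)/def2-SVP this step's barrier moves by -3.8 kcal/mol: from 72.8 kcal/mol to 69.0 kcal/mol. For that change the class's median is -4.4 kcal/mol over 76 steps computed alike; eight of ten lie between -6.0 kcal/mol and -3.3 kcal/mol; this step lies inside that span.

The barrier at B3LYP-D3(BJ)/def2-SVP of a next step computed alike is estimated by its barrier at B3LYP/def2-SVP with the class's median added, give or take 1.6 kcal/mol: it held in eight of ten or more of these steps. This step's own barriers, 72.8 kcal/mol at B3LYP/def2-SVP and 69.0 kcal/mol at B3LYP-D3(BJ)/def2-SVP, differ by 3.8 kcal/mol; adding the median gives 68.4 kcal/mol and leaves 0.6 kcal/mol: within the allowance. This step is itself among the 76 steps counted.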